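`COC(=O)O[C:6]1=[CH:3][C@@H:7](C)[O:4][C:5](=O)[CH2:1]1`

Look at the ring as drawn. C6 carries the carbonate group through an oxygen and is doubly bonded to C3. C7, next to C3, carries a methyl group and is bonded to the ring oxygen O4. O4 sits on the lactone carbonyl carbon C5, and the methylene carbon C1 links C5 back to C6, so a six-membered ring closes.

The step as drawn is `COC(=O)O[C:6]1=[CH:3][C@@H:7](C)[O:4][C:5](=O)[CH2:1]1>>COC(=O)O[C:6](/[CH:3]=[CH:7]/C)=[CH2:1].O=[C:5]=[O:4]`.

As drawn, from left to right, this step is a retro-hetero-Diels-Alder loss of carbon dioxide from a 3,6-dihydro-2-pyranone to a diene.

C1-C5 breaks and C7-O4 breaks. C1-C6 rises to a double bond, C3-C7 rises to a double bond, O4-C5 rises to a double bond, and C6-C3 drops to a single bond.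

From these structures the forecaster reasoned that the two single bonds must stretch before the new double bonds pay anything back. It mistook carbon dioxide, a poor dienophile but a good leaving molecule in retro-Diels-Alder reactions, for a poor partner in either direction, and so thought that its loss should be demanding. The forecaster expected the methyl on C7 to support the carbon-oxygen bond as it lengthens. It expected the carbonate oxygen on C6 to help the forming double bond. The forecaster judged that these two groups should help only modestly.

For the balance of the whole step, the forecaster argued that the strong bonds of free carbon dioxide are gained while the lactone gives up its ester character. It reasoned that these should roughly cancel, and that the conjugated diene with its oxygen would tip the step mildly downhill.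

Now to the climb itself. The level is ωB97M-V/def2-TZVP//B3LYP-D3(BJ)/def2-SVP in the gas phase and the energies are given in electronic energy, unless something else is named; a barrier is counted from the reactant at its lowest located minimum. The calculation arrives at a barrier in electronic energy above the reactant at its lowest located minimum at ωB97M-V/def2-TZVP//B3LYP-D3(BJ)/def2-SVP in the gas phase that comes to 39.3 kcal/mol. The blind forecast of 38.0 kcal/mol for the barrier in electronic energy above the reactant at its lowest located minimum at ωB97M-V/def2-TZVP//B3LYP-D3(BJ)/def2-SVP in the gas phase lies 1.3 kcal/mol under the calculated value and counts as a hit.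

The path has a starting minimum of its own, and it carries a barrier in electronic energy above the minimum at the reactant end of the path at ωB97M-V/def2-TZVP//B3LYP-D3(BJ)/def2-SVP in the gas phase that comes to 39.1 kcal/mol.

Next come other methods on the same structures. On the geometries optimised at B3LYP-D3(BJ)/def2-SVP, the saddle point's and those of the minima on both sides, the barrier in electronic energy above the reactant at its lowest located minimum in the gas phase comes to 33.7 kcal/mol at B3LYP-D3(BJ)/def2-SVP, 33.2 kcal/mol at B3LYP-D3(BJ)/6-31G(d), 40.7 kcal/mol at M06-2X/def2-TZVP and 39.3 kcal/mol at ωB97M-V/def2-TZVP. Step by step, going from B3LYP-D3(BJ)/def2-SVP to B3LYP-D3(BJ)/6-31G(d)//B3LYP-D3(BJ)/def2-SVP, in electronic energy in the gas phase, moves the barrier, counted from the reactant at its lowest located minimum, by 0.5 kcal/mol, which counts as about the same. Meanwhile, going from B3LYP-D3(BJ)/def2-SVP to M06-2X/def2-TZVP//B3LYP-D3(BJ)/def2-SVP, in electronic energy in the gas phase, raises the barrier, counted from the reactant at its lowest located minimum, by 6.9 kcal/mol.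

Last comes where the step leads. The path ends with a reaction energy in electronic energy between the minima at the two ends of the path at ωB97M-V/def2-TZVP//B3LYP-D3(BJ)/def2-SVP in the gas phase that comes to 0.9 kcal/mol. The geometry method has a reaction energy in electronic energy between the minima at the two ends of the path at B3LYP-D3(BJ)/def2-SVP in the gas phase that comes to -0.8 kcal/mol. The separated products show a reaction energy in electronic energy between the separate, relaxed molecules of the two sides at ωB97M-V/def2-TZVP//B3LYP-D3(BJ)/def2-SVP in the gas phase that comes to 3.4 kcal/mol. As for the balance of the whole step, the blind forecast of -7.0 kcal/mol for the reaction energy in electronic energy between the separate, relaxed molecules of the two sides at ωB97M-V/def2-TZVP//B3LYP-D3(BJ)/def2-SVP in the gas phase lies 10.4 kcal/mol under the calculated value.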